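Bonds to keep track of in `N#CC[C:4]#[N+:1][S-:8].COC(=O)[C:3](SC)=[CH2:9]>>COC(=O)[C@:3]1(SC)[S:8][N:1]=[C:4](CC#N)[CH2:9]1`: C4-C9 forms, S8-C3 forms, C4-N1 drops to a double bond, C9-C3 drops to a single bond. Nothing breaks outright; the two partners simply join. The step drawn here, read from left to right, is a 1,3-dipolar cycloaddition of a nitrile sulfide to an alkene.

Now the partners, one at a time. On the left stands `N#CC[C:4]#[N+:1][S-:8]`, the nitrile sulfide. Reading along its reacting chain: S8 is the terminal atom and carries the formal negative charge; it is bonded to N1, which carries the formal positive charge; N1 is triple-bonded to C4. So this partner reacts through a chain of three atoms, S8, N1 and C4. S8 and C4 are the two ends, and each takes up one new bond. N1 gets no new partner. C4 carries one substituent, a cyanomethyl group: a methylene carbon with a cyano group on it. The cyano group stays out of the bond changes as drawn. S8 and N1 carry nothing beyond the atoms of the chain.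

The other partner is `[CH2:9]=[C:3](SC)C(=O)OC`, the alkene. C9 is a bare methylene end with two hydrogens and no substituent. C3 has no hydrogen: it bears a methylthio group and a methyl ester group, both on the same carbon, so this alkene is substituted at one end only. The labels fix the pairing: the methylene end C9 goes to the carbon end C4 of the nitrile sulfide, and the substituted end C3 goes to the sulfur end S8.

The product is `COC(=O)[C@@:3]1(SC)[CH2:9][C:4](CC#N)=[N:1][S:8]1`, with a five-membered ring. Walking around it by labels: C3, S8, N1, C4, C9, and back to C3. The drawn charges are gone, with N1 and S8 both neutral. C4-N1 is the one double bond of the ring, and the cyanomethyl group is still on C4. C9 is now a ring methylene between C3 and C4. C3 holds four groups, none of them hydrogen: S8, C9, the methylthio group and the ester group. That makes C3 the one stereocentre of the product as drawn, with two sulfur atoms attached to it.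

Counted from the complex of the two partners, the energies are electronic, at B3LYP-D3(BJ)/def2-SVP in the gas phase; how far a bond has come is measured by the share made of its change in Wiberg bond order from end to end of the path. The barrier comes to 6.5 kcal/mol, the reaction energy to -37.9 kcal/mol. At the saddle point C4-C9 measures 2.24 Å (bond order 0.25) and S8-C3 measures 3.22 Å (bond order 0.11). On the mean the two forming bonds have come 19% of their way at the saddle point; the 410 steps of its class computed alike show a median of 27%, eight of ten between 22% and 32%: this step lies under the lower end of that span. Of these steps the half with a reaction energy of -33.6 kcal/mol or under has its saddle points at a median of 26%, the other half at 29%: in this class the bonds have come less far at the saddle points of the more downhill steps; this step is of the more downhill half. Three classes, computed alike and ordered by their median reaction energies, each with that median and, behind it, the median of how far the bonds have come at its saddle points: this step's class, 410 steps: -33.6 kcal/mol, 27%; a 6 pi electrocyclic ring closure, 174 steps: -22.7 kcal/mol, 40%; a retro-Diels-Alder loss of an alkyne from a 7-oxanorbornadiene to a furan, 90 steps: +11.2 kcal/mol, 60%. On a next step of this step's class allow for 5 points to either side of the class's median: eight of ten or more of its steps lie within that; less far the more downhill that next step is. For steps of this kind the more reliable ωB97M-V/def2-TZVP puts the reaction energy about 10 kcal/mol lower than B3LYP-D3(BJ)/def2-SVP does, which would make it about -48 kcal/mol for this step. At ωB97M-V/def2-TZVP the median reaction energy for this step's class would be about -44 kcal/mol in place of -33.6 kcal/mol.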